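`CC[S@+:1]([CH2:4][CH3:3])[CH-:6]c1c(F)c(F)c(F)c(F)c1F`

Which of H3-C6, H3-C3 and C4-S1 are made and which are broken in `CC[S@+:1]([CH2:4][CH3:3])[CH-:6]c1c(F)c(F)c(F)c(F)c1F>>[CH2:3]=[CH2:4].CC[S:1][CH2:6]c1c(F)c(F)c(F)c(F)c1F`?

The step drawn here, read from left to right, is an alpha',beta elimination of a free sulfonium ylide over five centres, the ylide carbon taking the beta hydrogen, giving an alkene and a sulfide.

H3-C6 forms, while H3-C3 and C4-S1 break. H3 passes from C3 to C6, and S1 parts from C4.

What is the molecule on the left? It is the sulfonium ylide `CC[S+:1]([CH-:6]c1c(F)c(F)c(F)c(F)c1F)[CH2:4][CH3:3]`, neutral overall, with a formal positive charge on S1 and a formal negative charge on C6, two atoms bonded to each other.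

What sits at the sulfur? S1 carries three carbons: C6, C4 and the methylene carbon of a second ethyl group, which bears no atom label. C4 is the methylene carbon of the reacting ethyl group and C3 is its methyl carbon, with H3 as one of the three hydrogens there.

What sits at the ylide carbon? C6 bears one hydrogen and a pentafluorophenyl ring, with a fluorine on both ortho carbons, both meta carbons and the para carbon.

What stands on the right? There are two separate molecules. One is ethene `[CH2:3]=[CH2:4]`, made of C3 and C4 with two hydrogens on each, and C3-C4 rises to a double bond. The other is the neutral sulfide `CC[S:1][CH2:6]c1c(F)c(F)c(F)c(F)c1F`, in which S1 has two carbon neighbours, C6 and the methylene carbon of the ethyl group, and both S1 and C6 are formally uncharged. C6 is a methylene carbon between S1 and the ring, and H3 is one of its two hydrogens.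

Electronic energies in the gas phase are used throughout; the geometries come from B3LYP-D3(BJ)/def2-SVP and stay the same at both levels; each reaction energy is taken between the separate, relaxed molecules of the two sides.

At B3LYP-D3(BJ)/def2-SVP this step's reaction energy is -18.5 kcal/mol; at ωB97M-V/def2-TZVP it is -18.3 kcal/mol, a shift of +0.2 kcal/mol.

Among the 50 steps counted for this class, the shift has a median of +3.0 kcal/mol, eight of ten from +0.4 kcal/mol to +4.4 kcal/mol; this step, one of those counted, lies under that span.

For a further step of this class, the estimate of the reaction energy at ωB97M-V/def2-TZVP is the value at B3LYP-D3(BJ)/def2-SVP plus 3.0 kcal/mol, with a margin of 2.6 kcal/mol, that span's farthest reach from its median; what the margin covers is the shift's spread among the counted steps, not the error of either level.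

Worked on this step, -18.5 kcal/mol plus 3.0 kcal/mol makes -15.5 kcal/mol; at ωB97M-V/def2-TZVP the calculation gives -18.3 kcal/mol, a gap of 2.8 kcal/mol, outside the margin.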